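In `Fc1ccc([CH2:5]/[CH:4]=[CH:2]\[CH:11]=[CH:9]/[CH:1]=[CH2:10])cc1>>Fc1ccc(/[CH:5]=[CH:4]/[CH:2]=[CH:11]\[CH:9]=[CH:1]/[CH3:10])cc1`, H5-C10 forms and H5-C5 breaks. The step drawn here, read from left to right, is a [1,7]-sigmatropic hydrogen shift.

Notes to self, reactant to begin with. It is an open chain of seven carbons, running C5, C4, C2, C11, C9, C1, C10, attached to a benzene ring through C5. The ring carries a fluorine para to that attachment and no other group. C5 is a methylene carbon: it bears two hydrogens, one of them H5, and has single bonds to the ring and to C4. Along the chain the double bonds are C4-C2, C11-C9 and C1-C10, with the single bonds C2-C11 and C9-C1 between them. C4-C2 and C11-C9 are both drawn cis. C4, C2, C11, C9 and C1 each bear one hydrogen and no other group. C10 is a bare methylene end, doubly bonded to C1. The two reacting carbons are the two ends of the chain: C5 carries the aryl group, C10 carries only hydrogens.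

The carbon skeleton stays as drawn, and H5 is the one atom that changes its partner. C5-C4, C2-C11 and C9-C1 each rise to a double bond. C4-C2, C11-C9 and C1-C10 each drop to a single bond.

The product has a methyl group at C10, with the former H5 as its third hydrogen. C5 now bears one hydrogen and stays on the ring, and its new double bond to C4 is drawn trans. The new C2-C11 and C9-C1 double bonds are both drawn cis.

Barriers from the reactant at its lowest located minimum, in electronic energy, in the gas phase, on geometries optimised at B3LYP-D3(BJ)/def2-SVP. +2.2 kcal/mol: by so much this step's barrier moves from B3LYP-D3(BJ)/def2-SVP, 18.2 kcal/mol, to B3LYP-D3(BJ)/def2-TZVP, 20.4 kcal/mol. The 151 steps of its class computed alike show +2.1 kcal/mol in the median for that change, eight of ten between +1.8 kcal/mol and +2.7 kcal/mol: this step lies inside that span. What to allow for on a next step of this class computed alike: 0.6 kcal/mol around the barrier at B3LYP-D3(BJ)/def2-SVP with the class's median added, as in eight of ten or more of these steps. For this step too the sum came within the allowance: 20.3 kcal/mol, 0.1 kcal/mol from its barrier at B3LYP-D3(BJ)/def2-TZVP.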